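How high is the barrier for this acetylide addition, and which number should I call the barrier?

Let's take it slowly, starting with who sits where in `CC#[C-:7].COC(=O)C1=CCC[C:2]1=[O:9]>>CC#[C:7][C@@:2]1([O-:9])CCC=C1C(=O)OC`. C7 is the end carbon of a three-carbon chain: it carries the negative charge and a triple bond to its neighbour, and a methyl group stands at the far end of that chain. C2 is the carbonyl carbon of a five-membered ring and bears O9. One neighbour of C2 in the ring is a methylene group. The other is an alkene carbon that carries the methyl ester group.

Reading across the arrow, C7-C2 forms and C2-O9 drops to a single bond. The negative charge now stands on O9, and the ring alkene and the ester group stay as drawn.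

As drawn, from left to right, this step is a 1,2-addition of a nucleophile to the carbonyl group of an unsaturated carbonyl compound.

Now, what might one foresee from the drawing alone? The forecaster reasoned that the ester group would pull density from C2 and make it more electrophilic. It expected the slim, linear anion to reach C2 with little hindrance. The forecaster reasoned that the cost of the climb would lie mainly in desolvating the anion and pyramidalizing C2. It also expected the reaction to release energy because a strong carbon-carbon sigma bond would replace a weaker carbon-oxygen pi bond and the charge would move from carbon to oxygen.

To your second question: one and the same saddle point can be quoted as several different numbers, all of them correct. We therefore agree on a convention before quoting any. We count like this: barriers are counted from the separated molecules; unless something else is named they are given in electronic energy, in a conductor-like polarizable continuum model of dimethyl sulfoxide, at ωB97M-V/def2-TZVP//B3LYP-D3(BJ)/ma-def2-SVP (with p functions on hydrogen); the geometries were optimised in that medium too.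

Let's begin with the functional and basis set, which are the first things to vary. With the saddle point and the minima on both sides kept as optimised at B3LYP-D3(BJ)/ma-def2-SVP (with p functions on hydrogen), the barrier in electronic energy above the separated molecules in a conductor-like polarizable continuum model of dimethyl sulfoxide comes to 6.2 kcal/mol at B3LYP-D3(BJ)/ma-def2-SVP (with p functions on hydrogen), 7.3 kcal/mol at B3LYP-D3(BJ)/def2-TZVP, 6.8 kcal/mol at M06-2X/def2-TZVP, 9.5 kcal/mol at ωB97X-D/def2-TZVP and 7.3 kcal/mol at ωB97M-V/def2-TZVP. The value our convention names is the one that closes that list. The blind forecast of 5.0 kcal/mol for the barrier in electronic energy above the separated molecules at ωB97M-V/def2-TZVP//B3LYP-D3(BJ)/ma-def2-SVP (with p functions on hydrogen) in a conductor-like polarizable continuum model of dimethyl sulfoxide lies 2.3 kcal/mol under the calculated value.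

The medium comes last. Going from the gas phase to a conductor-like polarizable continuum model of dichloromethane at B3LYP-D3(BJ)/ma-def2-SVP (with p functions on hydrogen), both on the geometries optimised in a conductor-like polarizable continuum model of dimethyl sulfoxide, in electronic energy, raises the barrier, counted from the separated molecules, by 18.2 kcal/mol. In the same way, going from the gas phase to a conductor-like polarizable continuum model of dimethyl sulfoxide at B3LYP-D3(BJ)/ma-def2-SVP (with p functions on hydrogen), both on the geometries optimised in a conductor-like polarizable continuum model of dimethyl sulfoxide, in electronic energy, raises the barrier, counted from the separated molecules, by 20.2 kcal/mol. Likewise, going from the gas phase to a conductor-like polarizable continuum model of water at B3LYP-D3(BJ)/ma-def2-SVP (with p functions on hydrogen), both on the geometries optimised in a conductor-like polarizable continuum model of dimethyl sulfoxide, in electronic energy, raises the barrier, counted from the separated molecules, by 20.4 kcal/mol.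

Where does the step lead? The geometry's own level shows a reaction energy of -8.9 kcal/mol in electronic energy between the minima at the two ends of the path at B3LYP-D3(BJ)/ma-def2-SVP (with p functions on hydrogen) in a conductor-like polarizable continuum model of dimethyl sulfoxide. The path ends with a reaction energy of -6.0 kcal/mol in electronic energy between the minima at the two ends of the path at ωB97M-V/def2-TZVP//B3LYP-D3(BJ)/ma-def2-SVP (with p functions on hydrogen) in a conductor-like polarizable continuum model of dimethyl sulfoxide. The two sides show a reaction energy of -10.1 kcal/mol in electronic energy between the separate, relaxed molecules of the two sides at ωB97M-V/def2-TZVP//B3LYP-D3(BJ)/ma-def2-SVP (with p functions on hydrogen) in a conductor-like polarizable continuum model of dimethyl sulfoxide. The blind forecast of -22.0 kcal/mol for the reaction energy in electronic energy between the separate, relaxed molecules of the two sides at ωB97M-V/def2-TZVP//B3LYP-D3(BJ)/ma-def2-SVP (with p functions on hydrogen) in a conductor-like polarizable continuum model of dimethyl sulfoxide lies 11.9 kcal/mol under the calculated value.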